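What do the two reactants look like as drawn? The hydroxy member is `C=[C:1](/[C:6](O)=[N:3]\O)[CH2:5]N` and the methyl member is `C=[C:1](/[C:6](O)=[N:3]\C)[CH2:5]N`. In both, C1 carries a terminal methylene group, the aminomethyl carbon C5 and the carbon C6. C6 bears a hydroxy group and is drawn with a double bond to N3. The one position that varies is the group on N3, a hydroxy group in one member and a methyl group in the other.

What has to change between reactant and product? The hydroxy member gives `C=[C:1]=[C:6](O)[N:3](O)[CH2:5]N`, the methyl member `C=[C:1]=[C:6](O)[N:3](C)[CH2:5]N`. C5-C1 breaks and C5-N3 forms. C6-N3 drops to a single bond, and C6-C1 rises to a double bond, which makes C1 the middle carbon of an allene. The four reacting atoms C1, C6, N3 and C5 form a ring of four at the transition state. The varied group sits directly on N3, an atom that gains a bond.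

What would one expect from the structures alone? The forecaster reasoned that the lone pair on N3 draws C5 over, so that the barrier should depend on how available that pair is. It reasoned that a methyl group would donate mildly and would make the nitrogen a better partner for C5. The forecaster thought that the oxygen of a hydroxy group would pull density away from N3, and that the new bond of a hydroxylamine would be the weaker one. It also expected the oxygen lone pairs to repel the incoming carbon. The methyl member was therefore expected to have the lower barrier, and the forecaster guessed a size for the gap.

How are the energies defined? For everything below, the level is B3LYP-D3/TZVP in the gas phase and the energies are given in electronic energy, unless something else is named; a barrier is counted from the reactant as the data set optimised it on its own. The energies are the RGD1 data set's own, at B3LYP-D3/TZVP; the set assigned each saddle point to its reaction with a trained classifier and reports no path followed from any of them at a DFT level; bond orders and charges are ours, at B3LYP-D3(BJ)/def2-SVP on the data set's geometries.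

How do the two barriers compare? The calculation gives this result: the barrier in electronic energy at B3LYP-D3/TZVP in the gas phase (above the reactant as the data set optimised it on its own) of the hydroxy member lies 3.2 kcal/mol below that of the methyl member. On which member has it: the blind forecast that the methyl member would have the lower barrier does not hold: the barrier in electronic energy at B3LYP-D3/TZVP in the gas phase (above the reactant as the data set optimised it on its own) for the hydroxy member, 80.6 kcal/mol, is lower than that for the methyl member, 83.8 kcal/mol. On the size of the gap: the blind forecast of 4.0 kcal/mol for the gap by which the methyl member would lie below the other, both barriers taken in electronic energy at B3LYP-D3/TZVP in the gas phase (above the reactant as the data set optimised it on its own), came out 7.2 kcal/mol too large.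

What does each transition state show? For these quantities, charges are IAO charges and bond orders are Wiberg bond orders in the IAO basis, at B3LYP-D3(BJ)/def2-SVP on the data set's geometries. The varied group stands on N3. The bond to ask about next is C5-N3, set against C5-C1. By the calculation, at the transition state of the hydroxy member, C5-C1 is further along than C5-N3, and C5-C1 is further along than C5-N3 at the transition state of the methyl member. On its position, the transition state is central in both members.

What differs on the receiving atom? According to the calculation, the charge on N3 at the transition state of the methyl member, -0.39 e, is more negative than that at the transition state of the hydroxy member, -0.24 e. For the other quantities, the two members are about the same in the mean share of their change in bond order that the two forming and breaking bonds have made, the charge on C5, the charge on C1 and the synchronicity, all at the transition state.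

What does the calculation give for the product side? There, the reaction energy in electronic energy at B3LYP-D3/TZVP in the gas phase (between the molecules of the two sides, each as the data set optimised it on its own) for the methyl member, 29.2 kcal/mol, is lower than that for the hydroxy member, 37.4 kcal/mol.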